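Look at the two molecules with me before any energy comes up. The diene `C[C:9]1=[CH:2][CH:8]=[CH:4]C1` is a five-membered ring; C9 carries a methyl group, C4 carries only a hydrogen, and both are tied to the ring's methylene carbon. In `O=C[CH:6]=[CH2:5]` the aldehyde group sits on C6, while C5 is a plain methylene end. What has to happen to reach `C[C@@:9]12C[C@@H:4]([CH:8]=[CH:2]1)[C@H:6](C=O)[CH2:5]2`? C9-C5 forms and C4-C6 forms. C9-C2 drops to a single bond, C8-C4 drops to a single bond, C5-C6 drops to a single bond, and C2-C8 rises to a double bond. At the saddle point the reacting atoms form a ring of six atoms, in the exo arrangement with the aldehyde partner s-cis.

How high is the barrier? You cannot answer until you say which barrier you mean. How far does the number move with the kind of energy? How far does it move with the starting point of the count?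

Here is the convention: what follows is electronic energy at ωB97M-V/def2-TZVP on geometries from B3LYP-D3(BJ)/def2-SVP in the gas phase wherever nothing else is named, with each barrier counted from the separated molecules. On that footing the calculation gives a barrier in electronic energy above the separated molecules at ωB97M-V/def2-TZVP//B3LYP-D3(BJ)/def2-SVP in the gas phase that comes to 12.8 kcal/mol.

Now walk through the kinds of energy. Zero-point energy is the vibrational energy that a molecule keeps even in its lowest vibrational state. With it included you get a barrier in electronic energy with zero-point energy above the separated molecules at ωB97M-V/def2-TZVP//B3LYP-D3(BJ)/def2-SVP in the gas phase that comes to 15.1 kcal/mol. Next on the ladder stands a barrier in enthalpy above the separated molecules at ωB97M-V/def2-TZVP//B3LYP-D3(BJ)/def2-SVP in the gas phase that comes to 14.1 kcal/mol. And the free energy? For this saddle point it is a barrier in free energy (harmonic, 1 atm) above the separated molecules at ωB97M-V/def2-TZVP//B3LYP-D3(BJ)/def2-SVP in the gas phase that comes to 28.4 kcal/mol. What does the treatment of the low modes do? The computed answer is a barrier in free energy (low modes after Grimme, 1 atm) above the separated molecules at ωB97M-V/def2-TZVP//B3LYP-D3(BJ)/def2-SVP in the gas phase that comes to 28.5 kcal/mol. Change the standard state and you find a barrier in free energy (harmonic, 1 M) above the separated molecules at ωB97M-V/def2-TZVP//B3LYP-D3(BJ)/def2-SVP in the gas phase that comes to 26.5 kcal/mol. With both changes made at once, the result is a barrier in free energy (low modes after Grimme, 1 M) above the separated molecules at ωB97M-V/def2-TZVP//B3LYP-D3(BJ)/def2-SVP in the gas phase that comes to 26.6 kcal/mol.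

Now the second question: from where do you count? The two partners form a complex on their way to the saddle point, and that complex is a zero of its own. Counting from it, you have a barrier in electronic energy above the complex of the two partners at ωB97M-V/def2-TZVP//B3LYP-D3(BJ)/def2-SVP in the gas phase that comes to 15.7 kcal/mol. The free energy from the same zero is a barrier in free energy (harmonic, 1 atm) above the complex of the two partners at ωB97M-V/def2-TZVP//B3LYP-D3(BJ)/def2-SVP in the gas phase that comes to 19.9 kcal/mol. How far apart do the two zeros lie at the level of the geometries? There, counted from the complex of the two partners the barrier in electronic energy at B3LYP-D3(BJ)/def2-SVP in the gas phase is 5.4 kcal/mol higher than counted from the separated molecules. One caution: in a basis of this size each partner borrows the other's basis functions once the two are close, which lowers the complex and the transition state by a few kcal/mol against the separated molecules (basis-set superposition).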